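The forecaster could see the two drawn structures, the list of bonds that change, and the method to be used. It could see no energy, no distance and no bond order from the calculation.

The structures themselves are quickly read. The starting material `C=[C:1]1N[CH:7]=[CH:4][C:6]1=[O:8]` is a five-membered ring holding one nitrogen. C1 carries a methylene group outside the ring and sits between the nitrogen and the carbonyl carbon C6. C7 is the other neighbour of the nitrogen and is drawn with a double bond to C4. The product `C=[C:1]1N[CH:7]1[CH:4]=[C:6]=[O:8]` is a three-membered ring of C1, the nitrogen and C7, with a side chain on C7 that ends in a ketene. To get there, C6-C1 breaks and C1-C7 forms. C7-C4 drops to a single bond, and C6-C4 rises to a double bond. Four of the five labelled atoms make up the ring at the saddle point, and O8 lies outside it.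

From this the forecaster reasoned that a small ring and a ketene should cost energy compared with the conjugated ring ketone at the start. It expected the step to be strongly endothermic. The forecaster argued that carbon C1 shifting from C6 across to C7 in one move should carry a high barrier of its own, and it guessed the barrier on those grounds. The forecaster thought that an endothermic step should have a transition state resembling the product. It therefore expected a late saddle point, with the old bond stretched a good way and the new bond already substantially made. The forecaster pictured the breaking bond as the longer of the two at that point.

Now to the geometry that the calculation delivers. As for the course of the path, the path has a single stage. The bond that has to go starts from a C6-C1 distance of 1.53 Å at the reactant end of the path. The optimised saddle point has a C6-C1 distance of 2.02 Å at the transition state. The forecast of 2.05 Å for C6-C1 is 0.03 Å longer than the calculated value and counts as a hit. The bond that has to be made is the next to look at, and the same structure shows a C1-C7 distance of 1.72 Å. On this distance, the forecast of 1.95 Å for C1-C7 is 0.23 Å longer than the calculated value. Once the small ring is closed, the path ends with a C1-C7 distance of 1.46 Å at the product end of the path.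

How far have the bonds come at the top? A word on the bookkeeping is needed here: the bond orders are of Wiberg's kind, in the IAO basis and the charges are IAO charges, at B3LYP-D3(BJ)/def2-SVP. In these terms the saddle point has a bond order of 0.57 for C1-C7 at the transition state and a bond order of 0.38 for C6-C1. Counted as progress, C1-C7 stands at 57% of its change in bond order, and C6-C1 stands at 60% of its change in bond order. The side chain is changing as well, with a bond order of 1.21 for C7-C4 and a bond order of 1.44 for C6-C4. On average the two forming and breaking bonds stand at 59% of their change in bond order. Regarding where the saddle point lies, the blind forecast that the transition state would be late does not hold: the saddle point is central.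

What remains is the cost. The convention comes ahead of the energies: unless something else is named, an energy here is an electronic energy at ωB97M-V/def2-TZVP on geometries from B3LYP-D3(BJ)/def2-SVP in the gas phase, and a barrier is counted from the minimum at the reactant end of the path. The two ends of the path are separated by a reaction energy of 47.7 kcal/mol in electronic energy between the minima at the two ends of the path at ωB97M-V/def2-TZVP//B3LYP-D3(BJ)/def2-SVP in the gas phase. For the climb there are three methods to set side by side. The geometry method itself yields a 93.9 kcal/mol barrier in electronic energy above the minimum at the reactant end of the path at B3LYP-D3(BJ)/def2-SVP in the gas phase. A second functional on the same geometries returns a 90.5 kcal/mol barrier in electronic energy above the minimum at the reactant end of the path at M06-2X/def2-TZVP//B3LYP-D3(BJ)/def2-SVP in the gas phase. The third method arrives at a 91.4 kcal/mol barrier in electronic energy above the minimum at the reactant end of the path at ωB97M-V/def2-TZVP//B3LYP-D3(BJ)/def2-SVP in the gas phase. The blind forecast of 50.0 kcal/mol for the barrier in electronic energy above the minimum at the reactant end of the path at ωB97M-V/def2-TZVP//B3LYP-D3(BJ)/def2-SVP in the gas phase lies 41.4 kcal/mol under the calculated value.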